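`[Au+:5]<-1(<-[C:2]2N(C)C(=C(C)N2C)C)<-[C:3](#[C:1]1C)c1cnc(-c2cc3c4c(Nc5c(cccc5)O3)n[nH]c4c2)nc1[NH2:4]`

Next to Au5 sit the carbene carbon C2 and the alkyne carbons C3 and C1. C3 bears a pyrimidine ring and C1 a methyl group, while the amine N4 sits on the pyrimidine carbon beside the one holding C3. The step reads: `[Au+:5]<-1(<-[C:2]2N(C)C(=C(C)N2C)C)<-[C:3](#[C:1]1C)c1cnc(-c2cc3c4c(Nc5c(cccc5)O3)n[nH]c4c2)nc1[NH2:4]>>[Au:5]([C:3]1c2c(nc(nc2)-c2cc3[nH]nc4c3c(Oc3ccccc3N4)c2)[NH2+:4][C:1]=1C)<-[C:2]1N(C(C)=C(N1C)C)C`. In the starting complex Au5 carries a tetramethyl imidazolylidene carbene. The far side of the pyrimidine carries a fused aryl ring system. What happens here is the closure of a five-membered ring by a neighbouring heteroatom on a gold-bound alkyne. By the drawing, C1-N4 forms, and Au5-C1 breaks. The source of both geometries and energies is a neural network potential, OrbMol v2. The whole is a cation with one charge, computed without a counterion.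

The forecaster had the structures, the type of step, the method and a remark on the start, and no number. The forecaster took the electron-rich carbene for a strong donor, one that left the cationic gold a moderate activator of the alkyne yet stabilised the vinyl gold formed after closure. It pictured the alkyne held unevenly, with Au5 nearer C3, which gave C1 some electrophilic character and put the metal on C3 after attack there. It judged N4 a poor nucleophile, its lone pair delocalised into the electron-poor pyrimidine, with little help from the remote fused aryl group. It reasoned that N4 had to twist that pair out of conjugation and the closure had to bend the alkyne sharply, and that together these promised a substantial barrier. For the finish it weighed the new carbon-nitrogen bond and the gold-vinyl bond against the lost alkyne pi bond and a positively charged N4 still holding both hydrogens, with nothing present to take a proton, and it concluded that the step ran mildly uphill. From that uphill step the forecaster inferred a fairly late saddle point, with the new bond still longer than a finished single bond and the metal well on its way onto C3.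

OrbMol v2 imitates ωB97M-V/def2-TZVPD, and a small network taught at that level on similar steps corrected its electronic energies. The electronic energies hold no zero-point energy. Values are gas-phase electronic energy, measured from the starting form, unless said otherwise. The closure has to clear a barrier of 21.3 kcal/mol in electronic energy. A single starting conformer lies behind the barrier. The forecast of 25.0 kcal/mol for the barrier in electronic energy ended up 3.7 kcal/mol too high. The step ends 1.7 kcal/mol above its start in electronic energy. The guess for end minus start in electronic energy, 7.0 kcal/mol, was 5.3 kcal/mol too high. The profile also holds an activation barrier of 19.6 kcal/mol in electronic energy for the way back. The calculation returns a free energy barrier of 22.3 kcal/mol at 298 K and one atmosphere (low modes treated after Grimme). Thermal terms stem from the uncorrected potential. In free energy at 298 K the end lies at 6.2 kcal/mol against the start.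

How far has the new bond come? At the top C1-N4 is 2.25 Å, at the finish 1.52 Å. For C1-N4 at the saddle point the guess came to 1.85 Å, 0.40 Å too short. How does the metal let go of C1? At the top Au5-C1 comes to 2.76 Å; it is 2.23 Å at the outset and 3.06 Å at the finish. On Au5-C1 at the saddle the forecaster offered 2.85 Å, which is 0.09 Å too long. And the metal on its new carbon? Au5-C3 is 2.29 Å at the outset, 2.08 Å at the top and 2.05 Å at the finish. The forecaster's picture of Au5 nearer C3 was wrong for the starting complex, where the metal sits slightly nearer C1. C3-C1 stands at 1.27 Å at the top, against 1.23 Å at the outset and 1.34 Å at the finish. The angle Au5-C3-C1 passes from 72° through 109° at the top to 128°. Au5-C2 is 2.03 Å at the outset, 2.04 Å at the top and 2.05 Å at the finish.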